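`CC(=O)[C:2]#[N+:4][O-:8].C[C:5](C=O)=[CH2:7]`

The reacting atoms C2, N4, O8, C5 and C7 close a ring of five atoms at the transition state. Three of them come from `CC(=O)[C:2]#[N+:4][O-:8]`, where C2 carries an acetyl group, is drawn with a triple bond to N4, and N4 holds a formal positive charge beside the formal negative charge on O8. The other two come from `C[C:5](C=O)=[CH2:7]`, in which C5 bears a methyl group and a formyl group and is drawn with a double bond to the methylene carbon C7. The product is `CC(=O)[C:2]1=[N:4][O:8][C@:5](C)(C=O)[CH2:7]1`, a five-membered ring in which the acetyl group still stands on C2 and the methyl and formyl groups still stand on C5.

Reading the drawn structures side by side gives the list of changes. The bond C2-C7 forms, and the bond O8-C5 forms. The bond C2-N4 drops to a double bond, and C7-C5 drops to a single bond. The formal charges on N4 and O8 are gone in the product. C5 becomes a stereocentre with four different neighbours: O8, C7, the methyl carbon and the formyl carbon.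

Several things remain open once the structures have been read. How high is the climb? Where on the path does its top lie? Do the two new bonds close side by side, or one after the other? And how long are the two new bonds when the ring is almost closed?

Two conventions are needed for what comes next. Throughout, by bond order is meant the Wiberg bond order in the IAO basis. For the energies, the level is B3LYP-D3(BJ)/def2-SVP in the gas phase and the energies are given in electronic energy, unless something else is named; a barrier is counted from the complex of the two partners.

The path is followed from the reactant end, and the two things to watch are the carbon-carbon contact at the methylene end and the oxygen-carbon contact at the substituted end of the alkene. In the calculation, 25% into the stretch of the path in which the bonds change, the electronic energy at B3LYP-D3(BJ)/def2-SVP in the gas phase stands at 12.6 kcal/mol above the complex of the two partners; C2-C7 is 2.23 Å long (bond order 0.26), O8-C5 is 2.52 Å long (0.12). The top of the climb comes out as a barrier of 12.7 kcal/mol in electronic energy above the complex of the two partners at B3LYP-D3(BJ)/def2-SVP in the gas phase. A single-point energy on the same geometries gives a barrier of 16.6 kcal/mol in electronic energy above the complex of the two partners at ωB97M-V/def2-TZVP//B3LYP-D3(BJ)/def2-SVP in the gas phase. On the location of that top, the transition state lies at 29% of the stretch of the path in which the bonds change.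

The question of sequence concerns the two contacts just described. Here along the path O8-C5 lags behind C2-C7.

What remains is the product end of the path, where the same two distances and their bond orders can be compared with ordinary single bonds in a ring. Close to the end, 98% into the stretch of the path in which the bonds change, the electronic energy at B3LYP-D3(BJ)/def2-SVP in the gas phase stands at 26.6 kcal/mol below the complex of the two partners; C2-C7 is 1.53 Å long (bond order 0.98), O8-C5 is 1.63 Å long (0.78).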